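Start with the groups on the reacting atoms, and read them off this drawing with me: `CC(C)(c1c(F)c(F)c(F)c(F)c1F)[CH:8]=[O+:7][BH3-:4]>>CC(C)(c1c(F)c(F)c(F)c(F)c1F)[CH2:8][O:7][BH2:4]`. As drawn, from left to right, this step is a hydride shift from boron to carbon in the Lewis adduct of a borane and a carbonyl compound.

What stands next to C8 on the left? You find a carbon with two methyl groups and a pentafluorophenyl ring, and that carbon has no hydrogen of its own. And on the reacting atoms themselves? C8 carries one hydrogen and a double bond to O7. O7 is bonded to B4 and bears a formal positive charge. B4 bears a formal negative charge and three hydrogens, H4 among them.

What is this molecule, then? It is an aldehyde with a borane held on its carbonyl oxygen, and its two opposite formal charges leave the adduct neutral overall.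

What do you see on the right? You see an alkoxyborane with no formal charge on any atom. C8 is a methylene carbon here, and B4 carries two hydrogens.

Which bonds differ between the two sides? H4-C8 is the new bond on the product side, and B4-H4 is gone. The C8-O7 bond drops to a single bond. Count the neighbours as well: C8 has three on the left and four on the right, while B4 has four on the left and three on the right. How many molecules stand on each side? You count one on the left and one on the right.

The two reaction energies told here are taken between the reactant and the product, each at its lowest located minimum, as the product side's energy less the reactant side's; throughout this class one molecule becomes another; the geometries, the harmonic frequencies and the energies all come from one level, B3LYP-D3(BJ)/def2-SVP in the gas phase. In electronic energy the reaction energy is -38.1 kcal/mol, with zero-point energy -35.3 kcal/mol: this step's correction comes to +2.8 kcal/mol. Every vibration keeps some energy even at absolute zero, its zero-point energy; as many molecules leave as entered, and what changes is how stiff the vibrations are. Leaving the class aside and counting all 14,077 computed steps in which one molecule becomes another, none larger than 26 non-hydrogen atoms, the median correction is 0.0 kcal/mol, four in five from -0.9 kcal/mol to +1.8 kcal/mol; where no class is known, nothing is added to the electronic reaction energy; keep a margin of 1.8 kcal/mol. The 253 steps counted for this class have their median correction at +2.6 kcal/mol, and four in five of the corrections lie between +2.1 kcal/mol and +2.8 kcal/mol; this step's own correction lies at the upper end of that range. On a further step of the class the estimate of the reaction energy with zero-point energy is its electronic reaction energy plus 2.6 kcal/mol, give or take 0.5 kcal/mol (how far that range reaches from its median); both margins are on the correction between the two kinds of energy, neither on the level's own error. Worked on this step, the rule by the count of molecules keeps -38.1 kcal/mol; computed: -35.3 kcal/mol; 2.8 kcal/mol apart, outside the count's margin of 1.8 kcal/mol. With the class's median instead, -38.1 kcal/mol plus 2.6 kcal/mol makes -35.5 kcal/mol, 0.2 kcal/mol away from the computed -35.3 kcal/mol, inside the class's margin of 0.5 kcal/mol; here the class's rule comes nearer.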